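The reactant `COC(OC)/[CH:1]=[CH:4]/[CH2:3][SiH3:6]` has a chain of three carbons, C1, C4 and C3, with a substituent at each end. C1 carries one hydrogen and the dimethoxymethyl group, whose central carbon bears two methoxy groups and one hydrogen. Both oxygen atoms of that group are bonded to the carbon next to C1, and neither is bonded to a reacting atom. C4, the middle atom of the chain, carries one hydrogen and no other substituent. C3 is a methylene carbon: it carries two hydrogens and the silyl group, whose silicon Si6 bears three hydrogens. C1 and C4 are joined by a double bond, drawn trans, with the dimethoxymethyl group and C3 on opposite sides of it. C3 and C4 are joined by a single bond. The product `COC(OC)[C@H:1]([CH:4]=[CH2:3])[SiH3:6]` has the same atoms in a different connection. C1 bears four different substituents: hydrogen, Si6, the dimethoxymethyl group and C4. It is a stereocentre, drawn with one definite configuration. C4 and C3 are joined by a double bond, and C3 ends the chain as a terminal methylene group. The silyl group and the dimethoxymethyl group thus stand on the same carbon. As drawn, from left to right, this step is a 1,3-silyl shift of an allylsilane. Four bonds change in this step. Si6-C1 forms, and Si6-C3 breaks. C3-C4 rises to a double bond, and C4-C1 drops to a single bond. One bond forms and one breaks at silicon, and the two others change their order within the chain of three carbons. The silicon atom thus passes from one end of the chain to the other: it leaves C3, which keeps its two hydrogens, and arrives at C1, which keeps its hydrogen and the dimethoxymethyl group. C4 stays in the middle, bonded to C1 and to C3 in both structures. Every hydrogen atom stays on its atom as drawn, and the three hydrogens on Si6 travel with it. The methoxy groups and the central carbon that bears them take no part in the bond changes. At B3LYP-D3(BJ)/def2-SVP in the gas phase: electronic energies, counted from the minimum at the reactant end of the path; a bond's progress is the share made of its change in Wiberg bond order between the path's two ends. 48.6 kcal/mol up to the saddle point, +2.4 kcal/mol from end to end of the path. The saddle point has Si6-C1 at 2.32 Å (bond order 0.26) and Si6-C3 at 2.31 Å (bond order 0.27). There the two forming and breaking bonds have come 50% of their way on the mean; in its class, 45 steps computed alike, the median is 52% and eight of ten lie between 50% and 54%: this step lies at the lower edge of that span, within a point of its end. Of these steps the half with a reaction energy of +4.2 kcal/mol or under has its saddle points at a median of 51%, the other half at 53%: in this class the bonds have come less far at the saddle points of the less uphill steps; this step is of the less uphill half. Over 116 classes computed alike the classes' saddle points lie at a median of 27% in the most downhill third of the classes, by their median reaction energies (-107.7 kcal/mol to -31.9 kcal/mol), of 40% in the middle third and of 51% in the third at the uphill end (-6.0 kcal/mol to +37.8 kcal/mol); this step's class, at +4.2 kcal/mol, stands in the last third; for related steps textbooks know this direction, the more downhill the earlier the saddle point, as the Hammond postulate. In 0 of every 100 steps of this step's class the bond that stands in Si6-C1's place is further along at the saddle point than the one in Si6-C3's, in 100 the other way round; in 0 the two are level or no call can be made; in this step Si6-C3 is the further along. A next step of this step's class has 2 points to allow for around the class's median: eight of ten or more of its steps keep within that; less far the less uphill that next step is.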